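In the reactant `C[N+:8](C)([O-:1])[CH2:7]/[CH:2]=[CH:6]/C(F)(F)F`, the formally cationic nitrogen N8 carries two methyl groups, the formally anionic oxygen O1 and the methylene carbon C7. C7 is bonded to the alkene carbon C2, and the other alkene carbon, C6, bears one hydrogen and the trifluoromethyl group; the alkene is drawn trans. The product is `C[N:8](C)[O:1][C@@H:6](C(F)(F)F)[CH:2]=[CH2:7]`. As drawn, from left to right, this step is a [2,3]-Meisenheimer rearrangement of an allylic amine oxide. The product is a neutral hydroxylamine derivative, with the two methyl groups and O1 on N8 and with C6 on O1, and the formal charges of the reactant are gone. On the product side, the new bond C6-O1 joins the oxygen to the carbon that bears the trifluoromethyl group, and C7-N8 breaks. C2-C7 rises to a double bond and C6-C2 drops to a single bond in the same step. C7 is the methylene end of a terminal vinyl group in the product. C6 carries four different groups, namely hydrogen, the trifluoromethyl group, O1 and C2, and it is drawn as a stereocentre with one defined configuration. Electronic energies in the gas phase are used throughout; both levels are run on one set of geometries, from B3LYP-D3(BJ)/def2-SVP; reaction energies are differences between the reactant and the product, each at its lowest located minimum. This step's reaction energy is -16.6 kcal/mol at B3LYP-D3(BJ)/def2-SVP and -11.8 kcal/mol at B3LYP-D3(BJ)/def2-TZVP; the shift is +4.8 kcal/mol. For this class (91 counted steps), the median shift is +3.5 kcal/mol and eight of ten fall between +2.6 kcal/mol and +4.5 kcal/mol; this step is not among those counted; it lies over that span. As to a further step of the class, add 3.5 kcal/mol to its reaction energy at B3LYP-D3(BJ)/def2-SVP to estimate the one at B3LYP-D3(BJ)/def2-TZVP, allowing 1.0 kcal/mol (how far that span reaches from its median); such a margin covers the move from one level to the other and says nothing of the error left at the second. Applied to this step, the rule turns -16.6 kcal/mol into -13.1 kcal/mol (plus 3.5 kcal/mol), against -11.8 kcal/mol at B3LYP-D3(BJ)/def2-TZVP, a gap of 1.3 kcal/mol, outside the margin; taken over unchanged, the value at B3LYP-D3(BJ)/def2-SVP would lie 4.8 kcal/mol from the one at B3LYP-D3(BJ)/def2-TZVP.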